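`CC(=O)O[C:9]([CH:3]=[CH2:7])=[CH2:8].N#C[C:5]#[CH:4]>>CC(=O)O[C:9]1=[CH:3][CH2:7][C:5](C#N)=[CH:4][CH2:8]1`

`C[C:9]([CH:3]=[CH2:7])=[CH2:8].N#C[C:5]#[CH:4]>>C[C:9]1=[CH:3][CH2:7][C:5](C#N)=[CH:4][CH2:8]1`

The two reactions drawn here belong to one class: read from left to right, each is a Diels-Alder reaction with an alkyne as the dienophile.

One group separates the two reactions: C9 of the diene bears an acetoxy group, joined through its ether-type oxygen, in the acetoxy member and a methyl group in the methyl member. In both members the diene is the four-carbon chain C8, C9, C3 and C7, with double bonds C9-C8 and C7-C3 linked by the single bond C3-C9. C8 and C7 are its methylene ends, and C3 carries one hydrogen. The partner is the same molecule in both members: a terminal alkyne with its triple bond C5-C4, a hydrogen on C4 and a cyano group on C5. Two bonds form, C7-C5 and C8-C4, and the drawing shows none breaking. C3-C9 rises to a double bond, C7-C3 and C9-C8 each drop to a single bond, and C5-C4 goes from triple to double. C9 forms neither new bond: the changed group sits on an atom next to C8, a carbon that gains a bond. Each product is a six-membered ring, in the sequence C9, C3, C7, C5, C4, C8, with the cyano group on C5 and the acetoxy or methyl group on C9, across the ring from each other.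

The two barriers have the same kind of zero: the separated molecules; each structure is the one optimised at B3LYP-D3(BJ)/def2-SVP, whatever the level of its energy; a gap is called only where it is larger than 1.0 kcal/mol; all barriers here are electronic energies in the gas phase.

For the acetoxy member the barrier at B3LYP-D3(BJ)/def2-SVP is 12.4 kcal/mol, for the methyl member it is 13.3 kcal/mol: 0.9 kcal/mol apart, and so too close to call.

At B3LYP-D3(BJ)/def2-TZVP the barrier is 14.4 kcal/mol for the acetoxy member and 15.7 kcal/mol for the methyl member: the two lie 1.3 kcal/mol apart, and the acetoxy member has the lower barrier.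

The barriers move by +2.0 kcal/mol for the acetoxy member and by +2.4 kcal/mol for the methyl member between B3LYP-D3(BJ)/def2-SVP and B3LYP-D3(BJ)/def2-TZVP; the gap, the methyl member's barrier less the acetoxy member's, goes from +0.9 kcal/mol to +1.3 kcal/mol: a move of 0.4 kcal/mol.

For the 215 pairs counted in this class, which 239 reactions make up, the median size of a barrier's move is 2.5 kcal/mol, that of a gap's move 0.2 kcal/mol; 0.5 kcal/mol or less is the move of eight gaps in ten; where the gap is called at B3LYP-D3(BJ)/def2-SVP, in 138 pairs, the order holds at B3LYP-D3(BJ)/def2-TZVP in 124, turns in none and is too close to call in 14; this pair is one of those counted.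

If a further pair of this class is in question, what the gap is at B3LYP-D3(BJ)/def2-SVP serves as the estimate at B3LYP-D3(BJ)/def2-TZVP, and eight of ten stay within 0.5 kcal/mol of that; a barrier by itself moves by 2.5 kcal/mol in the median, at least twice as far as a gap (0.2 kcal/mol); these numbers are on the change of level alone, not on how true either level is.

Here the gap moves by 0.4 kcal/mol, which is within the allowance of 0.5 kcal/mol; at B3LYP-D3(BJ)/def2-SVP the two are too close to call; at B3LYP-D3(BJ)/def2-TZVP the acetoxy member has the lower barrier.

How often such an estimate holds was counted on some computed cases of the class; for further cases it may hold less often.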